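Look at the ring on the left of this reaction and start with what hangs on it: `C[C:4]1=[C:7](F)[CH2:3][N:8]=[N:5][CH2:1]1>>C[C:4]([C:7](F)=[CH2:3])=[CH2:1].[N:8]#[N:5]`. C4 carries a methyl group, C7 carries a fluorine atom, and the two are joined by the ring double bond. Beside them stand two methylene carbons, C1 next to C4 and C3 next to C7. C1 is bonded to N5 and C3 to N8, and the two nitrogens are double-bonded to each other. The ring as drawn has six atoms. You can see at once that neither substituent stands on C1, C3, N5 or N8: methyl and fluorine sit one atom away from the carbon-nitrogen bonds.

Now read off what must change. Two bonds break, C3-N8 and C1-N5. C3-C7 rises to a double bond, and so does C4-C1, while C7-C4 drops to a single bond. N5-N8 leaves as the triple bond of dinitrogen. On the right of the arrow you therefore have the diene `[CH2:1]=[C:4](C)[C:7](=[CH2:3])F`, still with its methyl group on C4 and its fluorine on C7, and `N#N`.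

As drawn, from left to right, this step is a retro-Diels-Alder loss of dinitrogen from a 3,6-dihydropyridazine to a diene.

What would you expect from the structures alone? The forecaster expected both carbon-nitrogen bonds to break with the electrons cycling through the ring. It expected one stage through one transition state, with no intermediate. The forecaster reasoned that the product side would lie so much lower that the transition state should come early. The forecaster thought the departing nitrogen molecule exceptionally stable and the azo group weakly bound, and it expected a barrier lowered by both. What about the two sides of the ring? The forecaster reasoned that the methyl group on C4 would stabilize the developing C4-C1 double bond. It thought the fluorine on C7 would lend little help to the forming C3-C7 double bond. It concluded that C1-N5 should run a little ahead of C3-N8.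

Now walk along the path. For the energies from here on, barriers are counted from the minimum at the reactant end of the path; unless something else is named they are given in electronic energy, in the gas phase, at B3LYP-D3(BJ)/def2-SVP. For the bonds, the bond orders are of Wiberg's kind, in the IAO basis.

Keep your eye on the two carbon-nitrogen bonds, the ones that must go. Here they are on the climb: at 2% of the stretch of the path in which the bonds change the electronic energy at B3LYP-D3(BJ)/def2-SVP in the gas phase is 2.9 kcal/mol above the minimum at the reactant end of the path, with C3-N8 at 1.56 Å (bond order 0.90), C1-N5 at 1.54 Å (0.92).

Where does the transition state lie? The transition state lies at 30% of the stretch of the path in which the bonds change. And what do the same two bonds look like at that spot? At 30% of the stretch of the path in which the bonds change the electronic energy at B3LYP-D3(BJ)/def2-SVP in the gas phase is 10.7 kcal/mol above the minimum at the reactant end of the path, with C3-N8 at 1.88 Å (bond order 0.57), C1-N5 at 1.80 Å (0.61).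

How high is that climb? The calculation gives a barrier in electronic energy above the minimum at the reactant end of the path at B3LYP-D3(BJ)/def2-SVP in the gas phase that comes to 10.7 kcal/mol. Beside it stands a barrier in electronic energy above the minimum at the reactant end of the path at ωB97M-V/def2-TZVP//B3LYP-D3(BJ)/def2-SVP in the gas phase that comes to 13.7 kcal/mol. The blind forecast of 30.0 kcal/mol for the barrier in electronic energy above the minimum at the reactant end of the path at B3LYP-D3(BJ)/def2-SVP in the gas phase was 19.3 kcal/mol too high.

As for the place of the saddle point on the path, the blind forecast that the transition state would be early holds: judged by how far the bond changes have come, the transition state is early. The forecast that the path would run in one stage holds: the path has a single stage.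

Do the two bonds change together or one after the other? Compare them at the saddle point: C3-N8 and C1-N5 are about equally far along at the transition state. Then take each bond's own midpoint. C3-N8 reaches half of its change at 36% of the stretch of the path in which the bonds change, and C1-N5 reaches half of its change at 38% of that stretch. The sequence: the blind forecast that C1-N5 would change before C3-N8 along the path stays open: the calculation does not settle it.

Now go on over the top and look at the same two bonds once more, with the nitrogens drawing away from C1 and C3: at 77% of the stretch of the path in which the bonds change the electronic energy at B3LYP-D3(BJ)/def2-SVP in the gas phase is 12.6 kcal/mol below the minimum at the reactant end of the path, with C3-N8 at 2.34 Å (bond order 0.10), C1-N5 at 2.29 Å (0.11). At 77% of that stretch the path is not yet at its end: the energy there lies 20.2 kcal/mol above the minimum at the product end of the path. Across the whole step the calculation finds a reaction energy in electronic energy between the minima at the two ends of the path at B3LYP-D3(BJ)/def2-SVP in the gas phase that comes to -32.8 kcal/mol. On the same geometries the more reliable ωB97M-V/def2-TZVP gives this step a reaction energy of -37.8 kcal/mol.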